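A: Every bond stays in place through this step, and the start and the end share one drawing: `c1[c:7](-[c:4]2[n:5](-[c:2]3[cH:1]cc(c[c:10]3[CH3:6])F)[n:3]c(c2)C(F)(F)F)[cH:8]c(c2c1NC(CO2)=O)C`

B: The moving part is N5-C2, the single bond from a pyrazole nitrogen to a benzene ring with a fluorine and a methyl group. The pyrazole also carries a trifluoromethyl group at one carbon and, at C4, a bicyclic aryl group whose benzene ring is fused to a six-membered ring holding nitrogen and oxygen.

A: The motion is the passage of two joined aromatic rings through a common plane.

B: What sits around that bond?

A: Around N5-C2, C4 bears an aryl ring, N3 is bare, C10 bears a methyl group and C1 bears a hydrogen.

B: And which neighbours meet in the passage?

A: At the top C4 faces C1 and N3 faces C10.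

B: Where do the figures come from?

A: The source of both energies and geometries is a neural network potential, OrbMol v2.

B: The forecaster, shown only the drawing and the motion, judged this the easier of the two flat passages, because the methyl group met the bare nitrogen and the small hydrogen met the aryl-bearing carbon. Two contacts still looked costly to the forecaster: the methyl group pressing on the N3 lone pair, softened by the outward splay of the five-membered ring, and H1 running into C7 and the ring edge at C8. The forecaster reasoned that the aryl group on C4 could stand almost upright to the pyrazole and offer H1 its face, while the angles at N5 and C2 opened a little. The forecaster also counted the lost offset attraction between the two aryl rings, with little won back, as conjugation across the bond seemed weak and the electron-poor pyrazole offered only a small gain. That reasoning led the forecaster to a moderate barrier. For the start, the forecaster pictured the methyl group and the neighbouring aryl group holding the benzene ring strongly twisted, yet short of perpendicular, as the rings splayed apart and stacked slightly.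

A: Now the calculation, geometry first. At the outset the angle between the two ring planes is about 65°, at the top 0°, at the finish about 65°. The torsion angle C4-N5-C2-C10 is 179° at the top.

B: How did the forecast of the starting angle fare?

A: The guess of 66° for the twist at the start was about 1° too wide.

B: What happens at the two contacts?

A: At the top, where C4 meets C1, C7···H1 is down to 2.21 Å. At the top, where N3 meets C10, N3···H6 is down to 2.49 Å.

B: What happens at the moving bond itself?

A: N5-C2 comes to 1.44 Å at the top, against 1.43 Å at the outset and 1.43 Å at the finish. A turn about C4-C7 comes with the motion.

B: Then the energy.

A: Energies are gas-phase electronic energy, measured from the starting form, if nothing else is said. The path climbs over a 9.9 kcal/mol barrier in electronic energy. The path started from one starting conformer.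

B: How did the forecast of the barrier fare?

A: The forecast of 8.0 kcal/mol for the barrier in electronic energy was 1.9 kcal/mol too low. The calculation also returns 11.2 kcal/mol as the free energy of activation at 298 K (low modes treated after Grimme).

B: How do the two ends compare?

A: The end minus the start comes to 0.0 kcal/mol in electronic energy, and the two count as level. The free energy of the step at 298 K comes to -0.1 kcal/mol.

B: What stands behind these figures?

A: The potential approximates ωB97M-V with def2-TZVPD.

B: Does this cover both ways for the rings to pass?

A: Only this passage was computed, not the one that brings C4 past C10.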